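`C=C[C:4](C(=O)OC)=[N+:9]=[N-:1].c1cc([C:5]#[CH:7])co1`

What happens, bond by bond, when this diazo compound meets this alkyne?

Let us begin with the ring of five atoms in which the bonds change: going round it, these are C4, N9, N1, C5 and C7. Here is the reaction as drawn: `C=C[C:4](C(=O)OC)=[N+:9]=[N-:1].c1cc([C:5]#[CH:7])co1>>C=C[C@:4]1(C(=O)OC)[N:9]=[N:1][C:5](c2ccoc2)=[CH:7]1`.

The step drawn here, read from left to right, is a 1,3-dipolar cycloaddition of a diazo compound to an alkyne.

Read the left side atom by atom. C4 carries a vinyl group and a methyl ester group, and it is doubly bonded to N9. N9 bears the formal positive charge and is joined to the terminal N1, which bears the formal negative charge. In the partner, C5 carries the furan ring and is triply bonded to C7, the terminal carbon with its hydrogen.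

Now read the right side. C4 keeps its vinyl and ester groups and is bonded to both N9 and C7, which gives it four different groups. N9 and N1 are joined by a double bond, N1 is bonded to C5, and C5 keeps the furan ring and is doubly bonded to C7.

Two bonds form, then: C4-C7 and N1-C5. C4-N9 drops to a single bond, and C7-C5 goes from triple to double as drawn.

The transition state is s-trans: the non-reacting carbonyl group on C4 has its oxygen on the side of its bond to C4 away from the double bond C4-N9. The path has a single stage.

What follows is electronic energy at B3LYP-D3(BJ)/def2-SVP in the gas phase, with each barrier counted from the complex of the two partners, wherever nothing else is named. The charges are IAO charges and the bond orders are of Wiberg's kind, in the IAO basis.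

Take the two pairs of atoms that end up bonded, C4 with C7 and N1 with C5, and look at them near the start of the stretch. 4% of the way along the stretch of the path in which the bonds change, the electronic energy at B3LYP-D3(BJ)/def2-SVP in the gas phase lies 15.7 kcal/mol above the complex of the two partners; C4-C7 measures 2.54 Å (bond order 0.06), N1-C5 measures 2.55 Å (0.06).

Where does the transition state lie on the way to C4-C7 and N1-C5? The transition state lies at 35% of the stretch of the path in which the bonds change.

How high is the pass that C4, C7, N1 and C5 have to cross? The calculation gives a barrier of 23.7 kcal/mol in electronic energy above the complex of the two partners at B3LYP-D3(BJ)/def2-SVP in the gas phase. Beside it stands a barrier of 25.3 kcal/mol in electronic energy above the complex of the two partners at ωB97M-V/def2-TZVP//B3LYP-D3(BJ)/def2-SVP in the gas phase.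

How far have C4-C7 and N1-C5 come in bond order at the transition state? At the transition state the two forming bonds stand, on average, at 29% of their change in bond order; under 40% counts as early and over 60% as late, so it is early; the per cent of the stretch measures something else, the place on the way.

Beyond the transition state, return to the atoms C4, C7, N1 and C5. 48% of the way along the stretch of the path in which the bonds change, the electronic energy at B3LYP-D3(BJ)/def2-SVP in the gas phase lies 21.1 kcal/mol above the complex of the two partners; C4-C7 measures 2.07 Å (bond order 0.49), N1-C5 measures 2.09 Å (0.47).

The point at 48% of that stretch is not the path's end: its energy stands 52.2 kcal/mol above the minimum at the product end of the path. The computed step has a -31.1 kcal/mol reaction energy in electronic energy between the minima at the two ends of the path at B3LYP-D3(BJ)/def2-SVP in the gas phase.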